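I start from the drawing: `Fc1ccc([N:5]=[C:8]=[N:9]c2ccc(F)cc2)cc1.[O:1]=[CH:4][OH:6]>>Fc1ccc([NH:5]/[C:8](=[N:9]/c2ccc(F)cc2)[O:1][CH:4]=[O:6])cc1`. C8 is the central carbon, flanked by N5 and N9. Both nitrogens carry the same ring, a phenyl ring with fluorine para to the nitrogen, so N5 and N9 look alike in the drawing. C4 carries one hydrogen, the doubly bound O1 and the singly bound O6, and O6 holds H6. Partner A is `Fc1ccc([N:5]=[C:8]=[N:9]c2ccc(F)cc2)cc1`, which bears N5, C8 and N9, and partner B is `[O:1]=[CH:4][OH:6]`, which bears O1, C4, O6 and H6. As drawn, from left to right, this step is an addition of a carboxylic acid to a carbodiimide over a ring of six, giving the O-acylisourea.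

Now the bookkeeping. N5-H6 forms. C8-O1 forms. O6-H6 breaks. N5-C8 drops to a single bond. O1-C4 drops to a single bond, and C4-O6 rises to a double bond. H6 moves from O6 to N5, and O1 attaches to C8.

Three questions stay open. Does the hydrogen cross in the same motion as O1 reaches C8? Which partner gives up electrons? What does it cost to bend each partner into shape? I take them in that order: geometry, then progress, then energy.

So, the saddle point. The optimised structure has N5-H6 at 1.19 Å and C8-O1 at 2.10 Å and O6-H6 at 1.31 Å at the transition state. For scale, I take the ends of the path: O6-H6 at 1.00 Å at the reactant end of the path, then N5-H6 at 1.02 Å at the product end of the path and C8-O1 at 1.42 Å.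

Lengths alone leave the progress open. I measure it by bond order, and the bond orders are of Wiberg's kind, in the IAO basis and the charges are IAO charges, at B3LYP-D3(BJ)/def2-SVP. I begin with the hydrogen. N5-H6 stands at 58% of its change in bond order at the transition state, and O6-H6 stands at 58% of its change in bond order. Now the new carbon-oxygen bond. C8-O1 stands at 25% of its change in bond order. That settles the sequence. Along the path N5-H6 changes before C8-O1. Along the path O6-H6 and N5-H6 change together. And the two oxygens on C4? C4 shows a bond order of 1.49 for O1-C4 at the transition state and a bond order of 1.46 for C4-O6.

Where does all this place the saddle point? The three forming and breaking bonds have made 47% of their change in bond order on average, and this is a central transition state. The path has a single stage, with a synchronicity of 0.77 at the transition state.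

Next, the electrons. Which way do they go? Partner A has given up 0.19 e of charge at the transition state, and partner B has taken up 0.19 e of charge at the transition state.

I need energies now. Energies are given in electronic energy at ωB97M-V/def2-TZVP//B3LYP-D3(BJ)/def2-SVP in the gas phase and a barrier is counted from the complex of the two partners, unless something else is named. What do the frontier orbitals say? The gap from the HOMO of partner B to the LUMO of partner A at B3LYP-D3(BJ)/def2-SVP, 7.0 eV, is larger than the gap from the HOMO of partner A to the LUMO of partner B at B3LYP-D3(BJ)/def2-SVP, 6.3 eV.

What does the bending cost? The electronic distortion energy of partner B at B3LYP-D3(BJ)/def2-SVP in the gas phase, 35.8 kcal/mol, is larger than that of partner A, 15.7 kcal/mol. Next comes an electronic interaction energy of -49.8 kcal/mol between the two distorted partners at the transition state at B3LYP-D3(BJ)/def2-SVP in the gas phase.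

How high is the step? The calculation gives a barrier of 17.8 kcal/mol at ωB97M-V/def2-TZVP//B3LYP-D3(BJ)/def2-SVP in the gas phase, in electronic energy, above the complex of the two partners. Where does it end? The path closes with a -5.8 kcal/mol reaction energy at ωB97M-V/def2-TZVP//B3LYP-D3(BJ)/def2-SVP in the gas phase, in electronic energy, between the minima at the two ends of the path.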